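A: On seeing `C/[C:2]([CH:7]=O)=[C:5](\O)[C:6]#N`, the forecaster thought of a four-centre fragmentation. C7 is the formyl carbon on C2, and C6 is the cyano carbon on C5. The products are `C[C:2]#[C:5]O` and `N#[C:6][CH:7]=O`.

B: Which bonds must change for that?

A: C2-C7 breaks and C5-C6 breaks, while C7-C6 forms. The reacting atoms C2, C7, C6 and C5 make a ring of four atoms at the transition state.

B: How did the forecaster get from there to a barrier?

A: The forecaster reasoned that overlap in a cyclic array of four centres should be poor. It reasoned that two sigma bonds are given up for one new one, so the step should be costly. The forecaster thought the hydroxyl group on C5 and the cyano nitrogen could help by giving the step some polar character. That help was expected to bring the cost under that of a purely homolytic cleavage.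

B: And the look of the transition state?

A: The forecaster assumed that the products would lie high above the conjugated enol. From that it inferred that the transition state would be late. The forecaster pictured C2-C7 as already long there, and it expected C7-C6 to be fairly close to a bond.

B: Then to the geometry. What does the bond to be made look like at the saddle point?

A: The optimised structure has a C7-C6 distance of 1.74 Å at the transition state, against a C7-C6 distance of 1.48 Å at the product end of the path. On this distance, the blind forecast of 1.85 Å for C7-C6 at the transition state is 0.11 Å longer than the calculated value and counts as a hit.

B: Next the formyl carbon's old bond.

A: It begins with a C2-C7 distance of 1.48 Å at the reactant end of the path, and the saddle point shows a C2-C7 distance of 1.64 Å at the transition state. The forecast of 2.15 Å for C2-C7 is 0.51 Å longer than the calculated value.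

B: What about the cyano carbon's old bond?

A: Here C2-C7 at the transition state, 1.64 Å, is shorter than C5-C6, 2.15 Å.

B: Lengths are one measure. How far have the bonds come by bond order?

A: A convention beforehand: by bond order is meant the Wiberg bond order in the IAO basis, by charge the IAO charge, at B3LYP-D3(BJ)/def2-SVP. Bond by bond, C5-C6 has covered 81% of the way to its product bond order at the transition state, C7-C6 has covered 64% of the way to its product bond order, and C2-C7 has covered 33% of the way to its product bond order. In the calculation the three forming and breaking bonds have made 59% of their change in bond order on average.

B: Where does that put the saddle point along the path?

A: The blind forecast that the transition state would be late does not hold: this is a central transition state.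

B: Now the height. Which convention applies?

A: For the energies, the level is ωB97M-V/def2-TZVP//B3LYP-D3(BJ)/def2-SVP in the gas phase and the energies are given in electronic energy, unless something else is named; a barrier is counted from the minimum at the reactant end of the path. The step ends with a reaction energy in electronic energy between the minima at the two ends of the path at ωB97M-V/def2-TZVP//B3LYP-D3(BJ)/def2-SVP in the gas phase that comes to 52.2 kcal/mol.

B: And the climb itself?

A: The computed climb is a barrier of 95.7 kcal/mol in electronic energy above the minimum at the reactant end of the path at ωB97M-V/def2-TZVP//B3LYP-D3(BJ)/def2-SVP in the gas phase. Regarding this height, the blind forecast of 58.0 kcal/mol for the barrier in electronic energy above the minimum at the reactant end of the path at ωB97M-V/def2-TZVP//B3LYP-D3(BJ)/def2-SVP in the gas phase lies 37.7 kcal/mol under the calculated value.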